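The bonds to be made and broken are named by their atom labels in the reaction as drawn: `[CH3:1][OH:8].c1ccc(/[CH:6]=[N:5]/c2ncco2)cc1>>[CH2:1]=[O:8].c1ccc([CH2:6][NH:5]c2ncco2)cc1`. As drawn, from left to right, this step is an uncatalysed transfer of two hydrogens from an alcohol to an imine. H1-C1 and O8-H8 break; H1-C6 and H8-N5 form. That makes two bonds lost and two new bonds, and the two hydrogens concerned, H1 and H8, start on the alcohol and end on the imine.

The alcohol `[CH3:1][OH:8]` is methanol. C1 bears three hydrogens, H1 among them, and is joined to O8, and O8 bears H8. C1 has no carbon substituent, and its two unnamed hydrogens take part in no bond change.

The imine `[CH:6](=[N:5]\c1ncco1)/c1ccccc1` has a double bond joining C6 to N5. C6 bears a phenyl ring and one hydrogen. N5 bears no hydrogen, and its other substituent is an oxazole ring, a five-membered ring with one oxygen and one nitrogen, attached through the ring carbon that stands between those two atoms. No bond inside the phenyl ring or the oxazole ring changes, and no atom on either side of the reaction carries a drawn charge.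

Each end of the imine double bond takes one hydrogen: C6 takes H1 from C1, and N5 takes H8 from O8. C1-O8 rises to a double bond, and C6-N5 drops to a single bond.

The products are formaldehyde, `[CH2:1]=[O:8]`, and the amine `c1ccc([CH2:6][NH:5]c2ncco2)cc1`. In formaldehyde, C1 keeps its two unnamed hydrogens and carries a double bond to O8. In the amine, C6 now bears two hydrogens and N5 bears one, beside the oxazole ring.

In this class two molecules meet at the saddle point; level, geometries and harmonic frequencies: B3LYP-D3(BJ)/def2-SVP; ideal gases, 298.15 K, 1 atm each; barriers count from the separated molecules. A Gibbs free energy of activation adds to the electronic barrier the changes in zero-point energy, thermal enthalpy and, times minus the temperature, entropy. 22.4 kcal/mol in electronic energy, 31.6 kcal/mol in free energy: a correction of +9.2 kcal/mol. By itself the entropy term is +12.7 kcal/mol: two molecules that moved freely are one unit at the saddle point, and that motion is now vibration. 76 reactions of the class are counted: their median correction is +10.6 kcal/mol, and four of five run from +10.0 kcal/mol to +12.3 kcal/mol; here it lies under that range. What to try on a further reaction of the class: add 10.6 kcal/mol, allow a margin of 1.7 kcal/mol; at least four cases in five stayed inside that. For this reaction the sum is 33.0 kcal/mol, the computed barrier 31.6 kcal/mol: a gap of 1.4 kcal/mol, inside the margin; the margin is the longer of that range's two sides from the median, so a reaction beyond the end nearer the median can still lie inside it.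

How often such an estimate holds was counted on some computed cases of the class; for further cases it may hold less often.

This step's electronic barrier is better taken from ωB97M-V/def2-TZVP, which on the same geometries gives 30.7 kcal/mol.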